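Notes to self on this ylide step, starting from what sits where in `N#CC[C:6]#[N+:9][CH-:8][C:4]1=[C:7]([CH3:2])CCC1>>N#CC/[CH:6]=[N:9]/[CH:8]=[C:4]1/CCC[C:7]1=[CH2:2]`. C6 carries a cyanomethyl group and is triple-bonded to N9, which bears the formal plus charge. N9 is joined to C8, which bears the formal minus charge and one hydrogen. C8 sits on C4, and C4 is double-bonded to C7 inside a ring. The ring has five atoms, and it keeps all five on the right-hand side of the arrow. C7 carries the methyl carbon C2, and H2 is one of the hydrogens on C2.

As drawn, from left to right, this step is a [1,6] shift of hydrogen from a methyl group, cis to the dipole on the far carbon of the vinyl group, to the nitrile carbon of a C-vinyl nitrile ylide, giving a 2-azatriene.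

Reading across the arrow, H2 ends up on C6: H2-C6 forms and H2-C2 breaks. In the same step C2-C7 rises to a double bond, C4-C8 rises to a double bond and C7-C4 drops to a single bond. On the right-hand side C2 is a methylene end on C7, C8 is doubly bound to C4, and C6 holds the former H2 and a double bond to N9. The cyano group on the chain at C6 stays as drawn.

Time to walk the path, so the conventions go down once. Unless the sentence names something else, read every energy as electronic energy at B3LYP-D3(BJ)/def2-SVP in the gas phase and every barrier as measured from the minimum at the reactant end of the path. The bond orders are of Wiberg's kind, in the IAO basis.

On the path, the atoms to watch are H2, C2 and C6: once 1% of the stretch of the path in which the bonds change lies behind, the electronic energy at B3LYP-D3(BJ)/def2-SVP in the gas phase has come to 5.5 kcal/mol above the minimum at the reactant end of the path; H2-C6 measures 2.09 Å (bond order 0.05), H2-C2 measures 1.11 Å (0.90).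

Where does the transition state lie? The transition state lies at 62% of the stretch of the path in which the bonds change.

How high does it stand? The climb comes out as a barrier of 14.0 kcal/mol at B3LYP-D3(BJ)/def2-SVP in the gas phase, in electronic energy, above the minimum at the reactant end of the path. Beside it stands a barrier of 17.5 kcal/mol at ωB97M-V/def2-TZVP//B3LYP-D3(BJ)/def2-SVP in the gas phase, in electronic energy, above the minimum at the reactant end of the path.

How far along is the transition state, going by the two bonds that form and break? Early or late is judged here by the bond orders: on average the two forming and breaking bonds have come 47% of their way at the transition state (early under 40%, late over 60%), which makes it central; the place on the way, in per cent of the stretch, is a second measure. Along the path the bonds change in one stage.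

Then H2-C6 and H2-C2 come up again: once 75% of the stretch of the path in which the bonds change lies behind, the electronic energy at B3LYP-D3(BJ)/def2-SVP in the gas phase has come to 8.8 kcal/mol above the minimum at the reactant end of the path; H2-C6 measures 1.16 Å (bond order 0.73), H2-C2 measures 1.62 Å (0.19).

The path goes on beyond the point at 75% of that stretch: the energy there is still 24.5 kcal/mol above the minimum at the product end of the path. The step has a -15.7 kcal/mol reaction energy at B3LYP-D3(BJ)/def2-SVP in the gas phase, in electronic energy, between the minima at the two ends of the path.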